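I start with what the forecaster had in hand. It had the two drawn structures, the list of bonds that change, the method and the medium. It had no energy, no distance and no bond order. I put myself in the same seat and read the drawing.

The reactant is `NC1NCCNC1O`, a saturated ring of six atoms with two ring nitrogens. With its labels the step is `N[CH:7]1[NH:3][CH2:1]CN[CH:5]1O>>N[CH-:7]/[NH+:3]=[CH:1]\CN[CH2:5]O`. C7 carries an amino group. C5 carries a hydroxyl group. N3 sits between C7 and C1. The ring opens where C5-C7 breaks. The hydrogen H1 changes carbons: C1-H1 breaks and C5-H1 forms. In the product as drawn, C1-N3 rises to a double bond, N3 bears a formal positive charge and C7 a formal negative one. I write the product down as `N[CH-]/[NH+]=C\CNCO`.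

Now the forecaster's line of thought. The forecaster reasoned that the product is charge-separated and has no solvent around it to relieve that. It thought the amino group on C7 a poor support for a carbanion. It reasoned that a saturated ring of this size gives no push toward opening. From such a costly outcome it expected a transition state lying toward the product side, a late one. The ring carbon-carbon bond should then be largely broken and stretched, in the forecaster's view. The hydrogen was expected to be far along toward C5, so that the new bond to it would be only moderately stretched beyond a normal one. The forecaster argued that a cyclic path for the hydrogen would keep the barrier within bounds. It still expected a very large barrier, because two sigma bonds break while ions are made.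

I commit to that and go to the computed saddle point. There the reacting atoms form a ring of five atoms. I look at the ring-opening bond, which starts as C5-C7 at 1.55 Å at the reactant end of the path and stands as C5-C7 at 3.07 Å at the transition state. The forecast of 2.15 Å for C5-C7 came out 0.92 Å too short. Next the hydrogen. The optimised structure has C1-H1 at 1.26 Å and C5-H1 at 1.63 Å. For the new bond to hydrogen, the forecast of 1.40 Å for C5-H1 came out 0.23 Å too short.

How far has each bond come? A convention is needed here: bond orders are Wiberg bond orders in the IAO basis and charges are IAO charges, at B3LYP-D3(BJ)/def2-SVP. By that measure, C5-C7 has covered 78% of the way to its product bond order at the transition state. For the two bonds of H1, C5-H1 has covered 36% of the way to its product bond order, and C1-H1 has covered 36% of the way to its product bond order. I also note that on average the three forming and breaking bonds stand at 50% of their change in bond order. On the place of the saddle point along the path: the blind forecast that the transition state would be late does not hold: this is a central transition state.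

What moves in the imaginary mode? The saddle point has a single imaginary frequency of 810i cm-1. In it, C5-H1 makes up 66% of the stretching of the three forming and breaking bonds in the imaginary mode, and C5-C7 makes up 0% of the stretching of the three forming and breaking bonds in the imaginary mode.

The height remains. One convention before any energy: barriers are counted from the minimum at the reactant end of the path; unless something else is named they are given in electronic energy, in the gas phase, at ωB97M-V/def2-TZVP//B3LYP-D3(BJ)/def2-SVP. The product end lies at a 47.6 kcal/mol reaction energy in electronic energy between the minima at the two ends of the path at ωB97M-V/def2-TZVP//B3LYP-D3(BJ)/def2-SVP in the gas phase. The climb comes out as a barrier of 90.3 kcal/mol in electronic energy above the minimum at the reactant end of the path at ωB97M-V/def2-TZVP//B3LYP-D3(BJ)/def2-SVP in the gas phase. Set against that number, the blind forecast of 58.0 kcal/mol for the barrier in electronic energy above the minimum at the reactant end of the path at ωB97M-V/def2-TZVP//B3LYP-D3(BJ)/def2-SVP in the gas phase came out 32.3 kcal/mol too low.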